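Question: for the transfer of two hydrogen atoms from `[NH2:4][NH:7][OH:10]` to `C[CH:9]=[O:5]`, follow the changing bonds along the reaction path, locate the transition state and give the barrier.

The bonds change inside a ring of six atoms: C9, O5, H10, O10, N7 and H7. Two of its members, C9 and O5, belong to the aldehyde `C[CH:9]=[O:5]`, where they are joined by the carbonyl double bond. The other four belong to `[OH:10][NH:7][NH2:4]`, in which O10 carries H10, N7 carries H7, and N7 is bonded to O10 on one side and to the amino nitrogen N4 on the other. N4 and the methyl group on C9 stand outside the ring.

The whole reaction is `C[CH:9]=[O:5].[OH:10][NH:7][NH2:4]>>C[CH2:9][OH:5].[O:10]=[N:7][NH2:4]`. Reading the products against the reactants gives the list of changes. C9-H7 forms and O5-H10 forms, so each end of the carbonyl group takes up one hydrogen atom. N7-H7 breaks and O10-H10 breaks, so both hydrogen atoms come from the same partner. C9-O5 drops to a single bond, which leaves `CCO`. N7-O10 rises to a double bond, which leaves `NN=O`.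

Three questions are open. Where do the two hydrogen atoms stand at successive points of the path? Where on the path does the transition state lie? Do the two hydrogen transfers run in one stage or in two, and how high is the barrier?

Two conventions come before the numbers. On the energies, barriers are counted from the complex of the two partners; unless something else is named they are given in electronic energy, in the gas phase, at B3LYP-D3(BJ)/def2-SVP. On the bonding, the charges are IAO charges and the bond orders are of Wiberg's kind, in the IAO basis.

The walk starts near the reactant end. What there is to look at here is each hydrogen atom between its two neighbours: H10 between O10 and O5, H7 between N7 and C9. The calculation gives that at 25% of the stretch of the path in which the bonds change the electronic energy at B3LYP-D3(BJ)/def2-SVP in the gas phase is 11.0 kcal/mol above the complex of the two partners, with C9-H7 at 1.89 Å (bond order 0.05), O5-H10 at 1.55 Å (0.14), N7-H7 at 1.03 Å (0.86), O10-H10 at 0.98 Å (0.73).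

Next comes the top of the energy profile. The same four distances and bond orders are the things to read there, pair by pair, for H10 and then for H7. According to the calculation, at 59% of that stretch the energy is 25.5 kcal/mol, with C9-H7 at 1.45 Å (bond order 0.32), O5-H10 at 1.13 Å (0.51), N7-H7 at 1.21 Å (0.58), O10-H10 at 1.27 Å (0.37).

Where does this top lie in terms of the bond changes? By the calculation, judged by how far the bond changes have come, the transition state is central.

How do the four changing bonds to hydrogen compare at that point? For the hydrogen atom that travels from oxygen to oxygen, O5-H10 and O10-H10 are about equally far along at the transition state. For the hydrogen atom that travels from nitrogen to carbon, N7-H7 and C9-H7 are about equally far along at the transition state. Between the two transfers, at the transition state, C9-H7 is less advanced than O5-H10.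

Is there any stop between the two transfers? As for the form of the profile, the calculation gives that the path runs in one stage.

The barrier remains. The calculation on the path's own geometries gives a barrier of 25.5 kcal/mol in electronic energy above the complex of the two partners at B3LYP-D3(BJ)/def2-SVP in the gas phase. Single-point energies on the same geometries give a barrier of 35.4 kcal/mol in electronic energy above the complex of the two partners at ωB97M-V/def2-TZVP//B3LYP-D3(BJ)/def2-SVP in the gas phase.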